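`C/C(C(=O)N(C)C)=[C:7]1\[CH2:2][C:9](=O)[O:1]1`

Look at C2-C7 and C9-O1, the two bonds to be broken in `C/C(C(=O)N(C)C)=[C:7]1\[CH2:2][C:9](=O)[O:1]1>>CC(C(=O)N(C)C)=[C:7]=[O:1].O=[C:9]=[CH2:2]`. As drawn, from left to right, this step is a [2+2] cycloreversion of a 4-alkylidene beta-lactone to two ketenes. And which bonds have to be made? No new pair of atoms is joined here. What is the reactant, `C/C(C(=O)N(C)C)=[C:7]1\[CH2:2][C:9](=O)[O:1]1`? It holds a ring of four atoms, running O1, C7, C2, C9 and back to O1. C9 is the ring's carbonyl carbon, bonded to O1 and bearing an oxygen outside the ring. C2 is a methylene between C7 and C9. C7 carries a carbon-carbon double bond pointing out of the ring, and the other carbon of that double bond bears a methyl group and the dimethylamide group. Where do the two breaks cut the ring? They lie on opposite sides, leaving you two pieces: C7 with O1, and C2 with C9. O1-C7 rises to a double bond, and C2-C9 rises to a double bond. In `CC(=[C:7]=[O:1])C(=O)N(C)C`, C7 now bears two double bonds, one to O1 and one to the substituted carbon. In `[CH2:2]=[C:9]=O`, C9 bears two double bonds, one to C2 and one to its oxygen. Gas phase, electronic energies, barriers from the reactant at its lowest located minimum; the geometries come from B3LYP-D3(BJ)/def2-SVP. +1.6 kcal/mol: by so much this step's barrier moves from B3LYP-D3(BJ)/def2-SVP, 47.5 kcal/mol, to ωB97M-V/def2-TZVP, 49.1 kcal/mol. Its class, 54 steps computed alike, has a median of +2.0 kcal/mol for that change, with eight of ten from +0.8 kcal/mol to +3.5 kcal/mol: this step lies inside that span. For a next step of this class computed alike, add the class's median to its barrier at B3LYP-D3(BJ)/def2-SVP and allow 1.5 kcal/mol either way for the barrier at ωB97M-V/def2-TZVP: it held in eight of ten or more of these steps. With nothing added this step's barriers at B3LYP-D3(BJ)/def2-SVP and at ωB97M-V/def2-TZVP lie 1.6 kcal/mol apart; the sum with the median, 49.5 kcal/mol, is 0.4 kcal/mol off, within the allowance. This step belongs to the 54 steps counted.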